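Which number is the barrier of the step `C1CC1[N+:5](=[CH2:1])[O-:2].C[C:6](C(F)(F)F)=[CH2:4]>>C[C@:6]1(C(F)(F)F)[CH2:1][N:5](C2CC2)[O:2][CH2:4]1`, given that one saddle point can be quoted in several ways?

C1-C6 and O2-C4 are the two bonds that have to form. C1-N5 drops to a single bond, and C6-C4 drops to a single bond. C1 is the methylene end of the nitrone, C4 is the methylene end of the alkene, and C6 carries the methyl and trifluoromethyl groups. The new ring runs through C1, N5, O2, C4 and C6, so it has five atoms. The transition state is exo, with methyl as the reference group on the alkene, and its reacting atoms form a ring of five atoms. As drawn, from left to right, this step is a 1,3-dipolar cycloaddition of a nitrone to an alkene.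

How high is the saddle point? To which kind of energy does each number belong, and from which zero is it counted?

What follows is electronic energy at ωB97M-V/def2-TZVP on geometries from B3LYP-D3(BJ)/def2-SVP in the gas phase, with each barrier counted from the separated molecules, wherever nothing else is named. The step has a barrier that comes to 11.8 kcal/mol above the separated molecules, in electronic energy at ωB97M-V/def2-TZVP//B3LYP-D3(BJ)/def2-SVP in the gas phase.

Now the kinds of energy, one at a time. Zero-point energy is the next term, and with it the step carries a barrier that comes to 13.3 kcal/mol above the separated molecules, in electronic energy with zero-point energy at ωB97M-V/def2-TZVP//B3LYP-D3(BJ)/def2-SVP in the gas phase. The enthalpy of activation is the difference in enthalpy between the saddle point and the starting molecules. For this step the calculation arrives at a barrier that comes to 12.7 kcal/mol above the separated molecules, in enthalpy at ωB97M-V/def2-TZVP//B3LYP-D3(BJ)/def2-SVP in the gas phase. Free energy is the next kind, and here the step carries a barrier that comes to 26.7 kcal/mol above the separated molecules, in free energy (harmonic, 1 atm) at ωB97M-V/def2-TZVP//B3LYP-D3(BJ)/def2-SVP in the gas phase. The treatment of the low modes is a further choice, and it gives a barrier that comes to 27.2 kcal/mol above the separated molecules, in free energy (low modes after Grimme, 1 atm) at ωB97M-V/def2-TZVP//B3LYP-D3(BJ)/def2-SVP in the gas phase. The standard state is the last choice, and the molar scale gives a barrier that comes to 24.8 kcal/mol above the separated molecules, in free energy (harmonic, 1 M) at ωB97M-V/def2-TZVP//B3LYP-D3(BJ)/def2-SVP in the gas phase. With the low modes after Grimme, the same standard state gives a barrier that comes to 25.3 kcal/mol above the separated molecules, in free energy (low modes after Grimme, 1 M) at ωB97M-V/def2-TZVP//B3LYP-D3(BJ)/def2-SVP in the gas phase.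

Every number so far starts from the separated molecules. From where else can the count start? The two partners also form a complex, and that minimum at the reactant end of the path is a zero of its own. Counted from there, the step has a barrier that comes to 17.5 kcal/mol above the complex of the two partners, in electronic energy at ωB97M-V/def2-TZVP//B3LYP-D3(BJ)/def2-SVP in the gas phase. In free energy, the same zero gives a barrier that comes to 21.2 kcal/mol above the complex of the two partners, in free energy (harmonic, 1 M) at ωB97M-V/def2-TZVP//B3LYP-D3(BJ)/def2-SVP in the gas phase.

The level of the geometries gives its own gap between the two zeros. Counted from the complex of the two partners the barrier in electronic energy at B3LYP-D3(BJ)/def2-SVP in the gas phase is 7.9 kcal/mol higher than counted from the separated molecules. Keep basis-set superposition in mind: with a double-zeta basis, partners that sit close use each other's basis functions, so the complex and the saddle point both come out a few kcal/mol too low relative to the separated molecules.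

Where does the step lead? It ends at the ring `C[C@@]1(C(F)(F)F)CON(C2CC2)C1`. The step has a reaction energy that comes to -23.3 kcal/mol between the minima at the two ends of the path, in electronic energy at B3LYP-D3(BJ)/def2-SVP in the gas phase. The same step has a reaction energy that comes to -29.6 kcal/mol between the minima at the two ends of the path, in electronic energy at ωB97M-V/def2-TZVP//B3LYP-D3(BJ)/def2-SVP in the gas phase.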